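`C=C/C(C)=C\C=C\[C@@H](C)C[C:6](CC(C)C)=[O:8].[MnH:5]<-1<-2(<-[C-]#[O+])(<-[C-]#[O+])<-[P:2](C)(CC[NH:3]2CC[P:4]1(C)C)C`

The organic partner is a ketone, with C6 and O8 as its carbonyl, an isobutyl group on one side of C6 and on the other a branched chain ending in a triene; no drawn bond ties it to the manganese complex. Here is the step: `C=C/C(C)=C\C=C\[C@@H](C)C[C:6](CC(C)C)=[O:8].[MnH:5]<-1<-2(<-[C-]#[O+])(<-[C-]#[O+])<-[P:2](C)(CC[NH:3]2CC[P:4]1(C)C)C>>C=C/C(C)=C\C=C\[C@@H](C)C[C@@H:6](CC(C)C)[O-:8].[Mn+:5]<-1<-2(<-[C-]#[O+])(<-[C-]#[O+])<-[P:4](CC[NH:3]2CC[P:2]1(C)C)(C)C`. At the start the two molecules lie together as a single complex. What happens here is a hydride transfer from manganese to a carbonyl carbon, which gives an ion pair. As drawn, C6-H5 forms while Mn5-H5 breaks. The origin of both energies and geometries is a neural network potential named OrbMol v2. Now to the metal. At the start Mn5 carries two carbon monoxide ligands and an amine pincer with two dimethylphosphino arms. An arrow in the drawing is a bond whose two electrons come from the ligand. Watch H5, sitting on Mn5, and H3, sitting on N3. The complex was taken as a singlet at all three points.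

The forecaster had the drawing, the kind of step, the method and a note on the starting form, and no number. The forecaster judged the metal hydride strongly hydridic, with the methyl-bearing phosphine arms and the amine pushing electron density onto Mn5 and only the carbon monoxide ligands pulling it back. It reasoned that C6, in a plain dialkyl ketone, was only modestly electrophilic and somewhat hindered, and it gave the remote triene little electronic influence. It judged H3 the decisive feature, sitting next to the hydride and ready to hydrogen-bond to O8 as charge built there, which let the transfer run outer-sphere without the ketone first attaching to the metal. It reasoned that separating charge in the gas phase was costly, leaving a cationic metal fragment with an open site and an alkoxide, yet it expected the tight ion pair to win back most of that cost. The forecaster expected the top of the barrier to lie not far above the final form, with the collapse to the ion pair almost downhill after it. It also reasoned that an uphill step called for a somewhat late top of the barrier, with H5 well stretched from Mn5 and the C6-H5 bond still far from fully formed.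

Now for the calculation's side of the story. OrbMol v2 was fitted to ωB97M-V/def2-TZVPD, and a small network taught at that level on like steps corrected the electronic energies. The electronic energies hold no zero-point energy, and a hydrogen moves in this step. Barriers count from the starting form, in gas-phase electronic energy. The step passes through a saddle point 10.0 kcal/mol above the start. One conformer and arrangement of the partners was followed, and a lower one is not ruled out. The guess for the barrier, 14.0 kcal/mol, was 4.0 kcal/mol too high. The step ends 7.2 kcal/mol above its start, and the guess of 8.0 kcal/mol for the end minus the start lay 0.8 kcal/mol too high. That leaves a return barrier of 2.8 kcal/mol. One barrier of the step, forward or back, lies near the method's error. The other steps of the cycle were not calculated. No bond lengths are given for the start and the end, as too few were checked.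

What does the structure look like at the transition state? C6-H5 is 1.63 Å at the top of the barrier, and the guess of 1.52 Å for C6-H5 in the transition structure lay 0.11 Å too short. At the top of the barrier Mn5-H5 measures 1.72 Å, and on Mn5-H5 at the transition state the forecaster offered 1.80 Å, which is 0.08 Å too long. O8···H3 is 1.80 Å at the top of the barrier, while N3-H3 comes to 1.03 Å at the top of the barrier. O8-C6 is 1.25 Å at the top of the barrier, and Mn5-N3 is 2.15 Å at the top of the barrier. Mn5-P2 is 2.26 Å at the top of the barrier, and Mn5-P4 is 2.28 Å at the top of the barrier.

And where do the partners sit once the hydride has crossed? At the end H3 is still on N3 and holds O8, and the two ions lie together as a pair. The drawing omits it, but at the end H5 is still held by Mn5 as well.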